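`[H]/[N:9]=[C:3](/C)[O:8][CH:1]=[O:6]`

Start with the bonds. N9-H1 forms. C1-H1 breaks. O8-C1 breaks. That is the whole list of bonds made and cut, and I hold on to it.

Now the molecule, `[H]/[N:9]=[C:3](/C)[O:8][CH:1]=[O:6]`. C1 is the formyl carbon. It carries H1, it is double-bonded to O6, and it hangs on O8. O8 is joined to C3. C3 bears a methyl group and is double-bonded to N9, which has one hydrogen of its own.

H1 leaves C1 and lands on N9. O8 lets go of C1. What remains of the formyl group is C1 and O6 alone, and that is `[C-]#[O+]`. The other fragment keeps C3, O8 and N9, and it is drawn as `C[C:3]([NH2:9])=[O:8]`. In the drawings C3-N9 drops to a single bond and C3-O8 rises to a double bond.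

I trace the loop at the saddle point: C1, H1, N9, C3, O8, back to C1. Five reacting atoms form that ring. O6 stands outside it, on a bond that also changes.

The saddle point and the minima on both sides were optimised at B3LYP-D3(BJ)/def2-SVP. The further levels are single points on those structures.

What is open? How high is the barrier at each level? By how much does each further level differ from the geometry's own level?

An energy needs its convention: energies are given in electronic energy at B3LYP-D3(BJ)/def2-SVP in the gas phase, unless something else is named, and a barrier is counted from the minimum at the reactant end of the path.

I begin at home, where the calculation gives a barrier of 45.3 kcal/mol in electronic energy above the minimum at the reactant end of the path at B3LYP-D3(BJ)/def2-SVP in the gas phase. Next, this climb is a barrier of 45.7 kcal/mol in electronic energy above the minimum at the reactant end of the path at B3LYP/def2-SVP//B3LYP-D3(BJ)/def2-SVP in the gas phase. Then I note a barrier of 47.4 kcal/mol in electronic energy above the minimum at the reactant end of the path at M06-2X/def2-TZVP//B3LYP-D3(BJ)/def2-SVP in the gas phase. Finally there is a barrier of 45.0 kcal/mol in electronic energy above the minimum at the reactant end of the path at ωB97M-V/def2-TZVP//B3LYP-D3(BJ)/def2-SVP in the gas phase.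

Now the reaction energies, same order. At home the step has a reaction energy in electronic energy between the minima at the two ends of the path at B3LYP-D3(BJ)/def2-SVP in the gas phase that comes to -10.0 kcal/mol. Then comes a reaction energy in electronic energy between the minima at the two ends of the path at B3LYP/def2-SVP//B3LYP-D3(BJ)/def2-SVP in the gas phase that comes to -10.6 kcal/mol. After that I find a reaction energy in electronic energy between the minima at the two ends of the path at M06-2X/def2-TZVP//B3LYP-D3(BJ)/def2-SVP in the gas phase that comes to -13.2 kcal/mol. The fourth entry is a reaction energy in electronic energy between the minima at the two ends of the path at ωB97M-V/def2-TZVP//B3LYP-D3(BJ)/def2-SVP in the gas phase that comes to -15.1 kcal/mol.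

Now the shifts. As for the dispersion term, at B3LYP-D3(BJ)/def2-SVP, in electronic energy, the D3(BJ) dispersion term moves the barrier, counted from the minimum at the reactant end of the path, by 0.4 kcal/mol, which counts as about the same. In electronic energy in the gas phase, the change from B3LYP-D3(BJ)/def2-SVP to M06-2X/def2-TZVP//B3LYP-D3(BJ)/def2-SVP raises the barrier, counted from the minimum at the reactant end of the path, by 2.2 kcal/mol. In electronic energy in the gas phase, the change from B3LYP-D3(BJ)/def2-SVP to ωB97M-V/def2-TZVP//B3LYP-D3(BJ)/def2-SVP moves the barrier, counted from the minimum at the reactant end of the path, by 0.3 kcal/mol, which counts as about the same.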